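`c1coc(-c2cccc[n:4]2)c1.C[C:7](=[O:6])[O:3][OH:2]`

Which bonds have to be made and broken at N4, O2, O3 and H2 in this reaction: `c1coc(-c2cccc[n:4]2)c1.C[C:7](=[O:6])[O:3][OH:2]>>c1coc(-c2cccc[n+:4]2[O-:2])c1.C[C:7]([OH:6])=[O:3]`?

As drawn, from left to right, this step is an oxidation of a pyridine at nitrogen to its N-oxide by a peracid. Two bonds form, N4-O2 and H2-O6, and two break, O2-H2 and O2-O3. The molecule on the left, `c1ccc(-c2ccco2)[n:4]c1`, is a six-membered pyridine ring joined by a single bond to a five-membered furan ring. N4 is the ring nitrogen of the pyridine. One of its two carbon neighbours bears the furan ring, through the furan carbon next to the furan oxygen, and the other neighbour is a ring carbon with a hydrogen on it. N4 has no formal charge in this molecule. The peracid, `C[C:7](=[O:6])[O:3][OH:2]`, has a methyl group on C7; C7 is doubly bonded to O6 and singly bonded to O3, O3 is bonded to O2, and O2 carries H2. O2 passes from O3 to N4. In `[O-:2][n+:4]1ccccc1-c1ccco1`, N4 has a formal positive charge and O2 a formal negative charge. H2 passes from O2 to O6. On the acid side, O3-C7 rises to a double bond and C7-O6 drops to a single bond. In `C[C:7](=[O:3])[OH:6]`, O6 bears the former H2 and O3 is the doubly bonded oxygen on C7.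

Nothing was optimised in a solvent model: the gas-phase geometries are kept, and the energy in such a model is computed on them as they are; barriers are told in electronic energy, at B3LYP-D3(BJ)/def2-SVP; as its zero a barrier has the separated molecules. From the gas phase to a conductor-like polarizable continuum model of toluene this step's barrier goes from 10.1 kcal/mol to 8.7 kcal/mol: the change of medium shifts the barrier by -1.4 kcal/mol. In the class as counted, 57 steps, the barrier shifts by a median of -2.4 kcal/mol, in eight of ten steps by -2.8 kcal/mol to -1.7 kcal/mol; this step, itself counted, lies above that span. When a further step of the class is taken up, the barrier in the gas phase less 2.4 kcal/mol serves as the estimate of the one in the conductor-like model of toluene, the margin being 0.7 kcal/mol, the span's greatest distance from the median; what the margin covers is the shift's spread among the counted steps, not a model's error. On the present step 10.1 kcal/mol less 2.4 kcal/mol comes out at 7.7 kcal/mol; in the conductor-like model of toluene the calculation finds 8.7 kcal/mol, so that 1.0 kcal/mol lies between the two, outside the margin; had nothing been taken off, 1.4 kcal/mol would lie between the two. B3LYP-D3(BJ)/def2-SVP puts this step's gas-phase barrier too low: on the same geometries ωB97M-V/def2-TZVP gives 22.4 kcal/mol.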